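`Fc1cc(F)cc([C:1]2=[CH:2][CH:6]=[CH:5][C@@H:7]2[SiH3:4])c1`

Put a 3,5-difluorophenyl group in place of the fluorine on C1, and what becomes of the barrier for carrying the silyl group from C7 onto that same carbon?

Start with the drawings. Both reactants are built on a five-membered carbon ring with two double bonds. The 3,5-difluorophenyl member is `Fc1cc(F)cc([C:1]2=[CH:2][CH:6]=[CH:5][C@@H:7]2[SiH3:4])c1>>Fc1cc(F)cc([C@@:1]2([SiH3:4])[CH:2]=[CH:6][CH:5]=[CH:7]2)c1`, and the fluoro member is `F[C:1]1=[CH:2][CH:6]=[CH:5][C@H:7]1[SiH3:4]>>F[C@:1]1([SiH3:4])[CH:2]=[CH:6][CH:5]=[CH:7]1`. The group on C1 is what varies between the two reactions. The silyl group starts on C7 and ends on C1, so Si4-C7 breaks and Si4-C1 forms as a new bond. The ring double bonds shift in the same step: C7-C5 and C2-C6 each rise to a double bond, while C1-C2 and C6-C5 each drop to a single bond.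

The group that was changed therefore sits directly on a reacting atom: C1 gains the bond to silicon, and it is the neighbour of C7, which gives that bond up. That leaves me with some plain questions. How much does the barrier respond to the swap? What do the two bonds to silicon look like at the transition state in each member? And where does each reaction end?

A word on the energies here: energies are given in electronic energy at ωB97M-V/def2-TZVP//B3LYP-D3(BJ)/def2-SVP in the gas phase, unless something else is named, and a barrier is counted from the reactant at its lowest located minimum. In the calculation, from the fluoro member to the 3,5-difluorophenyl member the barrier in electronic energy above the reactant at its lowest located minimum at ωB97M-V/def2-TZVP//B3LYP-D3(BJ)/def2-SVP in the gas phase goes down by 3.6 kcal/mol, from 18.2 kcal/mol to 14.6 kcal/mol.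

Now the transition states, one bond at a time. As for the bonds, bond orders are Wiberg bond orders in the IAO basis, at B3LYP-D3(BJ)/def2-SVP. The swap was made on C1. The bond to ask about next is therefore Si4-C1: how much of its change has it made in each member? Then comes Si4-C7, on the carbon the silyl group is leaving: how much of its change has that bond made? And how evenly do the two run? The two members are about the same in the mean share of their change in bond order that the two forming and breaking bonds have made, the share of its change in bond order that Si4-C1 has made, the share of its change in bond order that Si4-C7 has made and the synchronicity, all at the transition state. As for the position along the path, the transition state is central in both members.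

Next, the end of the step. In both products, C1 carries the silyl group and the varied group on one carbon, and the two ring double bonds are now C2-C6 and C7-C5. For these two products, the reaction energy in electronic energy between the separate, relaxed molecules of the two sides at ωB97M-V/def2-TZVP//B3LYP-D3(BJ)/def2-SVP in the gas phase for the fluoro member, 8.4 kcal/mol, is higher than that for the 3,5-difluorophenyl member, 5.4 kcal/mol.

The barriers can also be read at the level used for the geometries, and there the barrier in electronic energy above the reactant at its lowest located minimum at B3LYP-D3(BJ)/def2-SVP in the gas phase for the 3,5-difluorophenyl member, 17.2 kcal/mol, is lower than that for the fluoro member, 19.8 kcal/mol.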